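In `O=C1CC[N+:7](=[CH2:5])[N-:1]1`, the five-membered ring holds two adjacent nitrogen atoms of opposite formal charge. N7 carries the positive charge and a double bond to the exocyclic methylene carbon C5; N1 carries the negative charge and is bonded to the carbonyl carbon of the ring. The two remaining ring atoms are methylene carbons that link N7 to that carbonyl carbon. In `COC(=O)C[N:4]=[CH2:9]`, the methylene carbon C9 is double-bonded to the neutral nitrogen N4, and N4 also bears a methylene group attached to the methyl ester. Neither C5 nor C9 carries any substituent beyond its two hydrogens. The reaction as drawn is `O=C1CC[N+:7](=[CH2:5])[N-:1]1.COC(=O)C[N:4]=[CH2:9]>>COC(=O)C[N:4]1[N:1]2C(=O)CC[N:7]2[CH2:5][CH2:9]1`.

Reading the two sides against each other, C5-C9 forms and N1-N4 forms, while C5-N7 and C9-N4 each drop to a single bond. The formal charges on N7 and N1 are gone on the right-hand side. The product holds two five-membered rings fused at a nitrogen-nitrogen bond, and three nitrogen atoms stand in a row: N4, N1 and N7. N1 is bonded to N7, to the carbonyl carbon and to N4. C5 and C9 link N7 to N4 through a two-carbon bridge. The carbonyl group of the ring and the ester group come through unchanged as drawn.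

The step drawn here, read from left to right, is a 1,3-dipolar cycloaddition of an azomethine imine to an imine. This way round is one of two ways in which these two partners could add; calculation alone does not settle which way such partners take in an experiment.

What the structures leave open are the height of the path and the place of its transition state. Unless something else is named, an energy here is an electronic energy at B3LYP-D3(BJ)/def2-SVP in the gas phase and a barrier is counted from the complex of the two partners. By bond order is meant the Wiberg bond order in the IAO basis. Along the path the bonds change in one stage. How far apart do C5 and C9 stand, and N1 and N4? 1% of the way along the stretch of the path in which the bonds change, the electronic energy at B3LYP-D3(BJ)/def2-SVP in the gas phase lies 7.6 kcal/mol above the complex of the two partners; C5-C9 measures 2.67 Å (bond order 0.06), N1-N4 measures 2.59 Å (0.04). Where does the transition state lie? The transition state is reached at 31% of the stretch of the path in which the bonds change. How high does it stand? The calculation finds a barrier that comes to 20.1 kcal/mol in electronic energy above the complex of the two partners at B3LYP-D3(BJ)/def2-SVP in the gas phase. Beside it stands a barrier that comes to 23.3 kcal/mol in electronic energy above the complex of the two partners at ωB97M-V/def2-TZVP//B3LYP-D3(BJ)/def2-SVP in the gas phase. How far have the two forming bonds come there? Early or late is judged here by the bond orders: on average the two forming bonds have come 40% of their way at the transition state (early under 40%, late over 60%), which makes it central; the place on the way, in per cent of the stretch, is a second measure. The atoms to read once more are C5 and C9, and N1 and N4. 49% of the way along the stretch of the path in which the bonds change, the electronic energy at B3LYP-D3(BJ)/def2-SVP in the gas phase lies 11.9 kcal/mol above the complex of the two partners; C5-C9 measures 1.60 Å (bond order 0.90), N1-N4 measures 1.95 Å (0.58). The path goes on beyond the point at 49% of that stretch: the energy there is still 15.4 kcal/mol above the minimum at the product end of the path. The computed step has a reaction energy that comes to -3.5 kcal/mol in electronic energy between the minima at the two ends of the path at B3LYP-D3(BJ)/def2-SVP in the gas phase.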